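Look at `Clc1cccc(-c2cc[n:7]cc2)c1.C[C:2](=[O:4])[O:8][OH:6]>>Clc1cccc(-c2cc[n+:7]([O-:6])cc2)c1.C[C:2]([OH:4])=[O:8]` and name the bonds: N7-O6 and H6-O4 have to be made, O6-H6 and O6-O8 have to be broken. The step drawn here, read from left to right, is an oxidation of a pyridine at nitrogen to its N-oxide by a peracid. What do you have on the left? The first molecule is built from two six-membered rings joined by a single carbon-carbon bond: a pyridine ring and a benzene ring with one chlorine atom. The benzene ring hangs on the pyridine carbon across the ring from the nitrogen, and the chlorine stands meta to that junction. Where does the chemistry happen in this molecule? At N7, the ring nitrogen, which has two ring carbons as neighbours, no hydrogen and no formal charge. The second molecule is peracetic acid, and you can read it as a chain: a methyl group on C2, then O8, then O6, then H6, with O4 double-bonded to C2. Now go to the right. O6 leaves O8 and passes to N7, and in the first product N7 carries a formal plus charge and O6 a formal minus charge. And H6? It passes from O6 to O4, the oxygen that was double-bonded to C2. C2-O4 drops to a single bond, and O8-C2 rises to a double bond. The second product is acetic acid, with O4 as its hydroxyl oxygen and O8 as its carbonyl oxygen. Electronic energies in the gas phase are used throughout; one set of geometries, optimised at B3LYP-D3(BJ)/def2-SVP, serves both levels; each reaction energy is taken between the separate, relaxed molecules of the two sides. This step's reaction energy is -26.2 kcal/mol at B3LYP-D3(BJ)/def2-SVP and -25.1 kcal/mol at B3LYP-D3(BJ)/def2-TZVP: a shift of +1.1 kcal/mol. In this class, with 58 steps counted, the shift has a median of +0.9 kcal/mol, eight of ten from +0.8 kcal/mol to +1.5 kcal/mol; this step is among those counted and lies inside that span. Given a further step of the class, the estimate of the reaction energy at B3LYP-D3(BJ)/def2-TZVP is the value at B3LYP-D3(BJ)/def2-SVP plus 0.9 kcal/mol, with a margin of 0.6 kcal/mol (how far the span above reaches from its median); the margin is on the shift between the two levels alone, not on how accurate either level is. This step by the rule: -26.2 kcal/mol plus 0.9 kcal/mol comes to -25.3 kcal/mol, against -25.1 kcal/mol at B3LYP-D3(BJ)/def2-TZVP; the difference, 0.2 kcal/mol, is inside the margin.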